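Begin at the reactant end of the path, before any bond has started to change, and look at the whole step as drawn: `C/[N:8]=[C:7](\c1ccc(-c2ccco2)cc1)[N:6]=[N+:3]=[N-:5]>>C[n:8]1[c:7](-c2ccc(-c3ccco3)cc2)[n:6][n:3][n:5]1`. The step drawn here, read from left to right, is an azide-tetrazole ring closure.

What do you have on the left? You have `C/[N:8]=[C:7](/[N:6]=[N+:3]=[N-:5])c1ccc(-c2ccco2)cc1`, and it helps to walk along its open chain of five reacting atoms in order: N8, C7, N6, N3, N5. N8 carries a methyl group and is drawn with a double bond to C7. C7 is bonded to N8 and to N6, and it also bears a benzene ring. That benzene ring carries a furan ring at its para position, attached through the furan carbon next to the oxygen. N6 opens the azide group. N3 is drawn with the positive formal charge and N5, at the end of the chain, with the negative one. And what sits on N5? Nothing: it is the terminal nitrogen, and it bears no substituent. So the two ends of the chain are N8, with its methyl group, and the bare N5.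

Now the right-hand side. There you have `C[n:8]1[n:5][n:3][n:6][c:7]1-c1ccc(-c2ccco2)cc1`, a tetrazole, with a five-membered ring of one carbon and four nitrogens. The methyl group is still on N8, and the benzene ring, with its furan ring, is still on C7. Which bond is new? Exactly one bond forms, N8-N5, and this new bond closes the ring, which runs N8, C7, N6, N3, N5 and back to N8.

What happens to the bonds already there? C7-N6, drawn single on the left, gains double-bond character. N8-C7 and N6-N3, drawn double on the left, are ring bonds on the right, both single in the Kekulé form. N3-N5 is drawn double on both sides. And the formal charges? The product is drawn neutral at N3 and at N5. Reactant and product are isomers, with the same atoms on both sides, and the furan and benzene rings are drawn alike at both ends of the step. The one thing left to ask is how far N8-N5 has come at the saddle point.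

How far a bond has come means the share that it has made of its change in Wiberg bond order between the path's two ends; energies are electronic, at B3LYP-D3(BJ)/def2-SVP, in the gas phase, counted from the minimum at the reactant end of the path. This step's barrier is 12.9 kcal/mol and its reaction energy -18.3 kcal/mol. The saddle point in numbers: N8-N5 2.20 Å (bond order 0.31). The 382 steps of its class, computed alike, have a median of 36% for how far the forming bond has come at the saddle point, and eight of ten lie between 23% and 39%; here it is 23%: this step lies at the lower edge of that span, within a point of its end. Of these steps the half with a reaction energy of +0.9 kcal/mol or under has its saddle points at a median of 25%, the other half at 38%: in this class the bonds have come less far at the saddle points of the steps with the lower reaction energies; this step is of the half with the lower reaction energies. Three classes computed alike, in the order of their median reaction energies, each with that median and with the median of how far the bonds have come at its saddle points: 158 steps of the kind a 1,3-dipolar cycloaddition of an azimine to an alkyne: -51.5 kcal/mol, 30%; 195 steps of the kind a rearrangement of an isocyanide to a nitrile: -19.3 kcal/mol, 61%; this step's own class, 382 steps: +0.9 kcal/mol, 36%. Eight of ten or more of the steps of this step's class keep within 13 points of its median; allow for as much on a next step of the class; less far the lower that next step's reaction energy. At the more reliable ωB97M-V/def2-TZVP the median reaction energy for this step's class would be about -5 kcal/mol in place of +0.9 kcal/mol, so over half of the steps counted for it are downhill, not uphill.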